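`Fc1c(F)c(F)c([C:6]([CH:5]=[C:4]=[O:7])=[O:8])c(F)c1F.C[C:10]#[CH:1]>>C[c:10]1[o:8][c:6](-c2c(F)c(F)c(F)c(F)c2F)[cH:5][c:4](=[O:7])[cH:1]1`

`Brc1ccc([C:6]([CH:5]=[C:4]=[O:7])=[O:8])cc1.C[C:10]#[CH:1]>>C[c:10]1[o:8][c:6](-c2ccc(Br)cc2)[cH:5][c:4](=[O:7])[cH:1]1`

The two reactions shown share their class: either one, taken from left to right as drawn, is a [4+2] cycloaddition of an alpha-oxoketene with an alkyne to a 4H-pyran-4-one.

The single change between the two structures is the aryl group on C6: the pentafluorophenyl member carries a benzene ring with fluorine on all five free positions, the 4-bromophenyl member one with bromine at the para position and hydrogen on the other four. On the left-hand side of each member stand two separate molecules. One is the alpha-oxoketene, in which C6 bears the aryl group and the carbonyl oxygen O8 and is joined through C5, which carries hydrogen, to the ketene carbon C4 with its oxygen O7. The other is propyne, with the methyl group on C10 and hydrogen on C1. On the right-hand side stands one molecule with a new six-membered ring. Two bonds form, the same in both members: O8-C10 and C4-C1. These close the ring, which runs from O8 through C6, C5, C4 and C1 to C10. No bond between two atoms is gone altogether. O8-C6 drops to a single bond, C5-C4 drops to a single bond, C6-C5 rises to a double bond, and the triple bond C10-C1 becomes a double bond. The aryl group stands directly on C6 on both sides, on an atom whose bonds change; its fluorine and bromine atoms lie further off, on the ring beyond that atom.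

Gas phase and electronic energy are common to the four reaction energies; reaction energies are ranked with their signs, the more negative being the lower, and not ranked at 1.0 kcal/mol or less apart; a reaction energy is, for both members, the difference between the separate, relaxed molecules of the two sides, left-hand side subtracted from right-hand side; at neither level is a structure relaxed again: reactants and products stand as optimised at B3LYP-D3(BJ)/def2-SVP.

For the reaction energy at M06-2X/def2-TZVP the calculation returns -58.2 kcal/mol for the pentafluorophenyl member and -57.4 kcal/mol for the 4-bromophenyl member; with a difference of 0.8 kcal/mol no lower member is named.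

The pentafluorophenyl member's reaction energy at ωB97M-V/def2-TZVP amounts to -58.5 kcal/mol, the 4-bromophenyl member's to -57.3 kcal/mol; the difference comes to 1.2 kcal/mol, and the lower value belongs to the pentafluorophenyl member.

The difference, the 4-bromophenyl member's reaction energy less the pentafluorophenyl member's, is itself a reaction energy: that of a formal exchange, the 4-bromophenyl member's reaction run forwards and the pentafluorophenyl member's run backwards.

The shifts from M06-2X/def2-TZVP to ωB97M-V/def2-TZVP are -0.3 kcal/mol (the pentafluorophenyl member) and +0.1 kcal/mol (the 4-bromophenyl member); with its sign, the difference is +0.8 kcal/mol before and +1.2 kcal/mol after the change, 0.4 kcal/mol apart.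

For this class the count runs over 333 pairs, which draw on 229 reactions: 0.3 kcal/mol is the median size of a difference's change, 0.5 kcal/mol that of a reaction energy's shift; in eight pairs out of ten the change is 0.6 kcal/mol or less; a lower member can be named at M06-2X/def2-TZVP in 214 pairs: at ωB97M-V/def2-TZVP the same member is lower in 202, the other in none, and the call is too close in 12; this pair was itself counted.

For one more pair from the class, estimate the difference at ωB97M-V/def2-TZVP by the one at M06-2X/def2-TZVP; eight times out of ten the two lie within 0.6 kcal/mol; of the 214 ranked pairs the ranking survives in 202; the 0.3 kcal/mol of a difference compares with 0.5 kcal/mol for a reaction energy on its own: larger, though not double; the counts compare one setting with the other and give no verdict on either level.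

This pair's own difference changes by 0.4 kcal/mol between the two settings, within the rule's 0.6 kcal/mol; no ranking can be given at M06-2X/def2-TZVP; at ωB97M-V/def2-TZVP the pentafluorophenyl member is the lower.

How often such an estimate holds was counted on some computed cases of the class; for further cases it may hold less often.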